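Begin with me at the reactant end of the path, and put the whole reaction on the board: `CC1(C[Si](C)(C)C)C[C:2](=[O+:7][O-:6])C1>>C[Si](C)(C)C[C@]1(C)C[C@@:2]2(C1)[O:7][O:6]2`. You read it from left to right. The carbon skeleton on the left is a four-membered ring. One ring carbon carries a methyl group and a trimethylsilylmethyl group, and the silicon of that group bears three methyl groups. Two ring methylene groups link that carbon to C2, the ring carbon across from it. Now look at what hangs on C2: a double bond runs to O7, which has the positive formal charge, and O7 is bonded to O6, which has the negative formal charge. So you have a chain of three atoms, C2, O7 and O6, open at O6.

Now go to the right of the arrow. The four-membered ring is still there, with both substituents on the same carbon, and a second ring has appeared, a three-membered one with two oxygens in it. C2 belongs to both rings, and the formal charges are gone. Count the changes for yourself. C2-O6 forms. C2-O7 drops to a single bond. O6 stays bonded to O7 on both sides, and nothing around the silicon changes as drawn.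

As drawn, from left to right, this step is a closure of a carbonyl oxide to a dioxirane.

Two conventions come in now. What follows is electronic energy at B3LYP-D3(BJ)/def2-SVP in the gas phase, with each barrier counted from the minimum at the reactant end of the path, wherever nothing else is named. Also, the charges are IAO charges and the bond orders are of Wiberg's kind, in the IAO basis.

Now walk along the path with me. Where does the transition state lie? The transition state lies at 7% of the stretch of the path in which the bonds change. Look at C2-O6 at that place: 7% of the way along the stretch of the path in which the bonds change, the electronic energy at B3LYP-D3(BJ)/def2-SVP in the gas phase lies 20.0 kcal/mol above the minimum at the reactant end of the path; C2-O6 measures 1.97 Å (bond order 0.37).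

How high is the barrier? The calculation puts it at a barrier of 20.0 kcal/mol at B3LYP-D3(BJ)/def2-SVP in the gas phase, in electronic energy, above the minimum at the reactant end of the path. Next to it stands a barrier of 17.2 kcal/mol at ωB97M-V/def2-TZVP//B3LYP-D3(BJ)/def2-SVP in the gas phase, in electronic energy, above the minimum at the reactant end of the path.

How far has the bond change come at the transition state? Judged by how far the bond change has come at the transition state, 12% (under 40% early, over 60% late), the transition state is early; the per cent of the stretch says where it lies on the way, which is another measure. And where does C2-O6 reach the midpoint of its change? C2-O6 reaches half of its change at 40% of the stretch of the path in which the bonds change. The path has a single stage.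

Stay with C2-O6 once more: 72% of the way along the stretch of the path in which the bonds change, the electronic energy at B3LYP-D3(BJ)/def2-SVP in the gas phase lies 2.0 kcal/mol above the minimum at the reactant end of the path; C2-O6 measures 1.59 Å (bond order 0.81).

The point at 72% of that stretch is not the path's end: its energy stands 23.0 kcal/mol above the minimum at the product end of the path. The calculation gives a reaction energy of -21.0 kcal/mol at B3LYP-D3(BJ)/def2-SVP in the gas phase, in electronic energy, between the minima at the two ends of the path.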